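In `[H]/N=[C:2]([O:6]O)/[CH:4]=[CH:8]\O>>N=[C:2]=[CH:4][CH:8](O)[O:6]O` C8-O6 forms. In the same step C2-O6 breaks. A carbon-oxygen bond forms, a carbon-oxygen bond breaks, a carbon-carbon single bond becomes a double bond and a carbon-carbon double bond becomes a single bond: this step and the other members of its class, steps that start from one molecule, taken from two public data sets and computed anew, share this pattern of bonds. In the steps of one class the same bonds change and the same ones share an atom; the members have at most 10 non-hydrogen atoms. The reactant is one open-chain molecule built on the three carbons C2, C4 and C8, with C4 in the middle. C2 is the carbon of an imine: it carries a double bond to a nitrogen that bears one hydrogen, and its other two bonds go to C4 and to O6. O6 is the inner oxygen of a hydroperoxy group, joined to C2 on one side and on the other to a terminal oxygen that bears a hydrogen. C4 bears one hydrogen and is double-bonded to C8. C8 bears one hydrogen and a hydroxyl group, and this end of the chain is an enol. O6 is the atom shared by the two carbon-oxygen bonds that change, and C4 is the atom shared by the two carbon-carbon bonds that change. At the saddle point the reacting atoms C2, C4, C8 and O6 form a ring of four atoms. C8-C4 drops to a single bond, and C2-C4 rises to a double bond. In the product C2 bears double bonds to the nitrogen and to C4, a ketenimine unit, while C8 is a saturated carbon bearing the hydroxyl group and, through O6, the hydroperoxy group. In this class one molecule passes through the saddle point; its barriers here are measured from the minimum at the reactant end of the path, at B3LYP-D3(BJ)/def2-SVP, on that level's own geometries and harmonic frequencies, the gas ideal at 1 atm, 298.15 K. The Gibbs free energy of activation is the electronic barrier plus the changes in zero-point energy and thermal enthalpy, plus the entropy term, which is minus the temperature times the change in entropy. -1.8 kcal/mol: that is the correction of this step, whose barrier is 55.2 kcal/mol in electronic energy and 53.4 kcal/mol in free energy. -2.2 kcal/mol is the median correction over 284 of the class's steps, and -3.3 kcal/mol to -0.7 kcal/mol holds four in five of them; the step told here lies inside that range. The rule to carry over: electronic barrier less 2.2 kcal/mol gives the barrier in free energy, within 1.5 kcal/mol for at least four in five counted steps. What the median correction gives here, 53.0 kcal/mol, misses the computed 53.4 kcal/mol by 0.4 kcal/mol: inside the margin.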